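`C[S@:7]([CH2:6][C:8](c1cccc(Cl)c1)=[CH2:5])=[O:3]`

The ring to keep in view has five atoms, O3, S7, C6, C8 and C5, and they are the reacting atoms of this step: `C[S@:7]([CH2:6][C:8](c1cccc(Cl)c1)=[CH2:5])=[O:3]>>C[S:7][O:3][CH2:5][C:8](c1cccc(Cl)c1)=[CH2:6]`. As drawn, from left to right, this step is a [2,3]-sigmatropic rearrangement of an allylic sulfoxide or selenoxide (the Mislow-Evans type).

Reading the left side: S7 carries a methyl group, the oxygen O3 and the methylene carbon C6. C6 is joined to C8, and C8 carries the chlorinated benzene ring and a double bond to the terminal methylene C5. On the right, O3 sits between S7 and C5, and C6 is now the terminal methylene. So C5-O3 forms and C6-S7 breaks. The double bond moves as well: C5-C8 drops to a single bond and C8-C6 rises to a double bond. S7-O3 drops to a single bond.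

Two distances carry the step. What are they at the saddle point? My reference values for the ends are a C6-S7 distance of 1.89 Å at the reactant end of the path and a C5-O3 distance of 1.44 Å at the product end of the path. The optimised saddle point, with a single imaginary frequency of 282i cm-1, has C5-O3 at 2.07 Å and C6-S7 at 2.46 Å at the transition state.

Charges are IAO charges and bond orders are Wiberg bond orders in the IAO basis, at B3LYP-D3(BJ)/def2-SVP. Which of the two bonds has come further? In the calculation, C5-O3 stands at 36% of its change in bond order at the transition state, and C6-S7 stands at 53% of its change in bond order. C6-S7 is further along than C5-O3 at the transition state. And the position of the saddle point between the two ends? The two forming and breaking bonds have made 45% of their change in bond order on average at the transition state, and the transition state is central. The path has a single stage.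

What about the carbon chain between C5 and C6? Around C8, the saddle point carries a bond order of 1.41 for C8-C6 at the transition state and a bond order of 1.43 for C5-C8.

S7 is losing its bond to C6 while O3 is picking up C5. What do the charges on these two atoms do by the saddle point? For sulfur, the computed structures carry S7 with a charge of 1.03 e at the reactant end of the path and S7 with a charge of 0.68 e at the transition state. For oxygen, they carry O3 with a charge of -0.86 e at the reactant end of the path and O3 with a charge of -0.69 e at the transition state.

Now the energies. The setting, unless another is named: electronic energy with zero-point energy, ωB97X-D/def2-SVP//B3LYP-D3(BJ)/def2-SVP, the gas phase, with a barrier measured from the reactant at its lowest located minimum. How high is the climb? It comes out as a 17.2 kcal/mol barrier in electronic energy with zero-point energy above the reactant at its lowest located minimum at ωB97X-D/def2-SVP//B3LYP-D3(BJ)/def2-SVP in the gas phase. Where does the step end? The calculation closes it with a reaction energy that comes to -11.1 kcal/mol in electronic energy with zero-point energy between the reactant and the product, each at its lowest located minimum at ωB97X-D/def2-SVP//B3LYP-D3(BJ)/def2-SVP in the gas phase. A basis as small as def2-SVP describes oxidised sulfur poorly. For steps of this kind the more reliable ωB97M-V/def2-TZVP puts the reaction energy about 11 kcal/mol higher than ωB97X-D/def2-SVP does, which would make it about 0 kcal/mol with zero-point energy for this step. For steps of this kind ωB97M-V/def2-TZVP puts the barrier about 6 kcal/mol higher than ωB97X-D/def2-SVP does. In solution an allylic sulfoxide is as a rule more stable than its sulfenate, so that rearrangement usually runs slightly uphill.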